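Read the groups off the drawing of the step, `Clc1cccc([C@@H:3]2[CH:1]=[CH:11][CH2:6][CH:2]=[CH:10]2)c1>>Clc1cccc(-[c:3]2[cH:1][cH:11][cH:6][cH:2][cH:10]2)c1.[H][H]`: C3 carries one hydrogen, H3, and an aryl group, a benzene ring with a chlorine meta to the point of attachment, while C6 is a ring methylene carrying H6 and a second hydrogen. As drawn, from left to right, this step is a loss of dihydrogen from a cyclohexa-1,4-diene to an arene. The reactant is a six-membered carbon ring with C3 and C6 opposite each other; C1 and C10 are the neighbours of C3, C11 and C2 the neighbours of C6, and the ring double bonds are C1-C11 and C2-C10. The right side has two molecules: the biaryl, in which a phenyl ring is joined through C3 to the chlorophenyl ring, and dihydrogen. One new bond appears, H3-H6, between the hydrogen from C3 and the hydrogen from C6. Two bonds are gone, H3-C3 and C6-H6. On the product side C3 holds the aryl group and no hydrogen, and C6 holds one hydrogen. The ring bonds C3-C1, C3-C10, C11-C6 and C6-C2, drawn single on the left, gain double-bond character in the product ring. C1-C11 and C2-C10, drawn double on the left, are bonds of that same arene ring on the right. Both levels are run on one set of geometries, from B3LYP-D3(BJ)/def2-SVP; all energies are electronic energies in the gas phase; reaction energies are differences between the separate, relaxed molecules of the two sides. This step's reaction energy reads -5.1 kcal/mol at B3LYP-D3(BJ)/def2-SVP and -1.6 kcal/mol at ωB97M-V/def2-TZVP, a shift of +3.5 kcal/mol. Over 117 counted steps of this class, the shift has its median at +2.7 kcal/mol; +2.3 kcal/mol to +3.5 kcal/mol holds eight of ten; this step, one of those counted, lies at the upper end of that span. For a further step in this class, add 2.7 kcal/mol to the value at B3LYP-D3(BJ)/def2-SVP, and the result estimates that step's reaction energy at ωB97M-V/def2-TZVP, allowing 0.8 kcal/mol, that span's farthest reach from its median; that margin is on the change of level alone. Applied to this step, the rule turns -5.1 kcal/mol into -2.4 kcal/mol (plus 2.7 kcal/mol); the calculation at ωB97M-V/def2-TZVP has -1.6 kcal/mol; the two values lie 0.8 kcal/mol apart, inside the margin.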